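The forecaster saw only the drawn structures, the list of bonds that change, and the method and medium of the calculation; no length, bond order, charge or energy was at hand. The reactant is `C=[CH:1][O:5][C:6](=O)[OH:8]`, and the products are `O=[C:6]=[O:5]` and `C=[CH:1][OH:8]`. As drawn, the vinyl carbon C1 is bonded to O5, O5 is bonded to the carbonate carbon C6, and C6 bears the hydroxyl oxygen O8 besides its carbonyl oxygen. Between reactant and products C1-O5 breaks, C6-O8 breaks, and C1-O8 forms. The atoms C1, O5, C6 and O8 make up a ring of four atoms at the saddle point.

The forecaster reasoned that a transfer through four centres would be poorly matched in orbital terms. It reasoned that the entering oxygen would have to approach the vinyl carbon from roughly the side on which the other oxygen departs. The forecaster thought that this carbon could accept a nucleophile only by disturbing its double bond. A further penalty was expected from the hydrogen carried by the entering oxygen. The forecaster argued that the stability of the small molecule being released should assist the cleavage at the carbonate carbon, and that this should trim the barrier. The forecaster judged the reaction to be roughly balanced in energy, and it reasoned that the transition state should therefore be central. The forming bond was expected to be partly made at a long distance. The forecaster pictured the breaking carbonate bond as stretched beyond its normal length but not severed, and it expected that bond to be a little shorter than the forming one.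

The RGD1 data set reports no path followed from this saddle point at a DFT level; it assigned the saddle point to this reaction with a trained classifier. The saddle point and the energies are the set's: electronic energies at B3LYP-D3/TZVP in the gas phase, each side as the set optimised it, each molecule on its own. Ours, at B3LYP-D3(BJ)/def2-SVP on the set's geometries, are the bond orders (Wiberg, IAO basis) and the IAO charges.

The geometry of the four-membered ring comes next, and the calculation gives 1.79 Å for C1-O8 and 1.87 Å for C1-O5 and 1.53 Å for C6-O8 at the transition state. For the bonds at the vinyl carbon the calculation gives a bond order of 0.49 for C1-O8 and a bond order of 0.44 for C1-O5. On the carbonate side it gives a bond order of 0.69 for C6-O8 and a bond order of 1.37 for C6-O5. On how far each bond has come: C1-O8 has made 44% of its change in bond order, and C1-O5 has made 55% of its change in bond order. For the carbonate bond, C6-O8 has made 36% of its change in bond order. Over the whole set, the three forming and breaking bonds have made 45% of their change in bond order on average. The charges on the ring atoms come out as 0.15 e on C1, -0.42 e on O5 and 0.65 e on C6. The hydroxyl oxygen carries -0.43 e on O8.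

With the geometry in place the question is how high the saddle point stands. The calculation gives a barrier of 65.9 kcal/mol above the reactant. For the balance between the two sides it gives a -5.2 kcal/mol reaction energy. At this level, with the products separate, the reaction is more downhill than the rough balance the forecaster expected. The back reaction has a 71.1 kcal/mol reverse barrier above the separate products.

On the position of the saddle point: the blind forecast that the transition state would be central holds: this is a central transition state. On the forming bond: the blind forecast of 1.95 Å for C1-O8 at the transition state was 0.16 Å too long. On the breaking carbonate bond: the forecast of 1.85 Å for C6-O8 was 0.32 Å too long. On the height of the saddle point: the blind forecast of 48.0 kcal/mol for the barrier was 17.9 kcal/mol too low.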